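Let's start at the board with the two molecules as drawn. We write the step out in full: `CS[c:7]1o[cH:4][cH:8][cH:5]1.c1cc(C[CH:6]=[O:3])co1>>CS[C@@:7]12O[C@@H:4]([CH:8]=[CH:5]1)[O:3][C@H:6]2Cc1ccoc1`

On the left we have a furan ring, and the methylthio group sits on C7, right next to the ring oxygen. C4, the other carbon joined to that oxygen, carries only a hydrogen. In the aldehyde, C6 is double-bonded to O3. C6 also carries one hydrogen and a methylene group, and that methylene leads to a second furan ring.

Reading across the arrow, two bonds form: C7-C6 and C4-O3. C5-C8 rises to a double bond. C7-C5 drops to a single bond, C8-C4 drops to a single bond, and C6-O3 drops to a single bond. At the transition state the reacting atoms form a ring of six atoms, and its shape is endo.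

The step drawn here, read from left to right, is a hetero-Diels-Alder reaction of a diene with a heterodienophile.

How high is the saddle point of this step? And how far does that number move when we keep the structures and change the method?

Before we write any energy on the board, we fix the setting, unless another is named: electronic energy, ωB97M-V/def2-TZVP//B3LYP-D3(BJ)/def2-SVP, the gas phase, with a barrier measured from the separated molecules. For this step the calculation arrives at a 24.3 kcal/mol barrier in electronic energy above the separated molecules at ωB97M-V/def2-TZVP//B3LYP-D3(BJ)/def2-SVP in the gas phase.

Now we turn to the second question and put the methods side by side: keeping the structures of the saddle point and of the minima on both sides as B3LYP-D3(BJ)/def2-SVP gave them, the barrier in electronic energy above the separated molecules in the gas phase is 22.3 kcal/mol at B3LYP-D3(BJ)/def2-SVP, 23.8 kcal/mol at M06-2X/6-311+G(d,p), 22.1 kcal/mol at PBE0-D3(BJ)/def2-TZVP and 24.3 kcal/mol at ωB97M-V/def2-TZVP.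

Next we take the shifts one at a time. With B3LYP-D3(BJ)/def2-SVP as the reference, M06-2X/6-311+G(d,p)//B3LYP-D3(BJ)/def2-SVP gives a barrier, counted from the separated molecules, that is 1.5 kcal/mol higher, in electronic energy in the gas phase. On the same board, with B3LYP-D3(BJ)/def2-SVP as the reference, PBE0-D3(BJ)/def2-TZVP//B3LYP-D3(BJ)/def2-SVP moves the barrier, counted from the separated molecules, by no more than 0.2 kcal/mol, in electronic energy in the gas phase: the two values count as about the same.

That leaves one more question for us: where does the step lead, once the new ring system stands at the far end of the path?

The calculation finds a reaction energy of 6.2 kcal/mol in electronic energy between the minima at the two ends of the path at ωB97M-V/def2-TZVP//B3LYP-D3(BJ)/def2-SVP in the gas phase.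

We also have a reaction energy of 12.5 kcal/mol in electronic energy between the minima at the two ends of the path at B3LYP-D3(BJ)/def2-SVP in the gas phase.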